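`C/[N+:8]([CH2-:5])=[CH:7]/[C:6](C)=O.C/[CH:9]=[CH:3]/C(F)(F)F`

I start with what is drawn. C7 carries an acetyl group and is double-bonded to N8. N8 carries a methyl group and the formal positive charge. C5 is a bare methylene end with the formal negative charge. On the alkene, C3 carries the trifluoromethyl group and C9 a methyl group. I write the step out: `C/[N+:8]([CH2-:5])=[CH:7]/[C:6](C)=O.C/[CH:9]=[CH:3]/C(F)(F)F>>C[N:8]1[CH2:5][C@@H:3](C(F)(F)F)[C@H:9](C)[C@@H:7]1[C:6](C)=O`.

The step drawn here, read from left to right, is a 1,3-dipolar cycloaddition of an azomethine ylide to an alkene.

I commit to the bonds. C7-C9 forms. C5-C3 forms. C9-C3 drops to a single bond, and so does C7-N8. The product holds a five-membered ring with nitrogen in it. The transition state on this path is exo, and its carbonyl group on C7 is s-cis. Endo and exo go by the alkene's methyl group here, and not by its trifluoromethyl group.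

What would someone have foreseen from these structures alone? The forecaster thought the acetyl group would stabilise the ylide. It judged the alkene only mildly activated. It expected the barrier to reflect that mild activation. The forecaster expected the ring closure to release energy, though it thought the lost conjugation would temper that release.

Now I need energies, so I fix the convention first: unless the sentence names something else, read every energy as electronic energy at ωB97M-V/def2-TZVP on geometries from B3LYP-D3(BJ)/def2-SVP in the gas phase and every barrier as measured from the separated molecules.

How high is the climb? The calculation gives a barrier of 3.3 kcal/mol in electronic energy above the separated molecules at ωB97M-V/def2-TZVP//B3LYP-D3(BJ)/def2-SVP in the gas phase. The blind forecast of 13.0 kcal/mol for the barrier in electronic energy above the separated molecules at ωB97M-V/def2-TZVP//B3LYP-D3(BJ)/def2-SVP in the gas phase proved 9.7 kcal/mol too high.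

That is the bare electronic figure, so I go on kind by kind. With zero-point energy in, I have a barrier of 4.9 kcal/mol in electronic energy with zero-point energy above the separated molecules at ωB97M-V/def2-TZVP//B3LYP-D3(BJ)/def2-SVP in the gas phase.

The enthalpy of activation is the heat content of the saddle point minus that of the starting molecules, with zero-point and thermal motion included. I write down a barrier of 4.3 kcal/mol in enthalpy above the separated molecules at ωB97M-V/def2-TZVP//B3LYP-D3(BJ)/def2-SVP in the gas phase.

Free energy is next, and the climb comes out as a barrier of 18.5 kcal/mol in free energy (harmonic, 1 atm) above the separated molecules at ωB97M-V/def2-TZVP//B3LYP-D3(BJ)/def2-SVP in the gas phase. I turn to the low modes and get a barrier of 19.2 kcal/mol in free energy (low modes after Grimme, 1 atm) above the separated molecules at ωB97M-V/def2-TZVP//B3LYP-D3(BJ)/def2-SVP in the gas phase. The standard state is my last switch, and it yields a barrier of 17.3 kcal/mol in free energy (low modes after Grimme, 1 M) above the separated molecules at ωB97M-V/def2-TZVP//B3LYP-D3(BJ)/def2-SVP in the gas phase. Back on the harmonic treatment, I note a barrier of 16.6 kcal/mol in free energy (harmonic, 1 M) above the separated molecules at ωB97M-V/def2-TZVP//B3LYP-D3(BJ)/def2-SVP in the gas phase.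

Now the zero of the count. Two partners can first settle into a complex, so I have a second place to start from. From there I find a barrier of 10.7 kcal/mol in electronic energy above the complex of the two partners at ωB97M-V/def2-TZVP//B3LYP-D3(BJ)/def2-SVP in the gas phase. In free energy the same start brings a barrier of 12.8 kcal/mol in free energy (low modes after Grimme, 1 M) above the complex of the two partners at ωB97M-V/def2-TZVP//B3LYP-D3(BJ)/def2-SVP in the gas phase. I check the gap between the two zeros at the geometry level: counted from the complex of the two partners the barrier in electronic energy at B3LYP-D3(BJ)/def2-SVP in the gas phase is 10.3 kcal/mol higher than counted from the separated molecules. One caution: in a basis of this size each partner borrows the other's basis functions once the two are close, which lowers the complex and the transition state by a few kcal/mol against the separated molecules (basis-set superposition).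

Last, I follow the step to its end. I record a reaction energy that comes to -40.3 kcal/mol in electronic energy between the minima at the two ends of the path at B3LYP-D3(BJ)/def2-SVP in the gas phase. The calculation reports a reaction energy that comes to -48.5 kcal/mol in electronic energy between the minima at the two ends of the path at ωB97M-V/def2-TZVP//B3LYP-D3(BJ)/def2-SVP in the gas phase. The two sides show a reaction energy that comes to -57.2 kcal/mol in electronic energy between the separate, relaxed molecules of the two sides at ωB97M-V/def2-TZVP//B3LYP-D3(BJ)/def2-SVP in the gas phase. The blind forecast of -35.0 kcal/mol for the reaction energy in electronic energy between the separate, relaxed molecules of the two sides at ωB97M-V/def2-TZVP//B3LYP-D3(BJ)/def2-SVP in the gas phase proved 22.2 kcal/mol too high.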